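The forecaster's first thought on seeing `C[C:3]1(C)[CH:7](N)[CH:1]1[C-:4]=[NH2+:6]` was that a three-membered ring would come apart in one go. Look at the drawing with me. C1, C3 and C7 make up the ring. C3 bears two methyl groups, C7 bears an amino group, and C1 bears the side chain of C4 and N6. What has to happen? C3-C1 breaks and C7-C1 breaks, the drawn C4-N6 double bond drops to a single bond, and the products are `CC(C)=CN` and `C#CN`.

How did the reasoning go from there? The forecaster pictured C1 leaving along with its side chain, much as the reverse of a carbene adding to an alkene would run. It reasoned that the lone pair on C4 would feed the carbon left short of electrons. The forecaster argued that the amino group on C7 could push electron density toward C1 as that bond stretches, so it expected C7-C1 to be the longer of the two breaking bonds at the saddle point. The release of the small ring and the new triple bond should, in the forecaster's view, make the step give off energy. A charge-separated starting point was thought to ease the climb, so the forecaster expected a barrier below that of an unassisted extrusion. It concluded that the transition state would be central, with both bonds stretched but the fragments not yet apart.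

Now to the geometry. You start from a C3-C1 distance of 1.55 Å at the reactant end of the path and a C7-C1 distance of 1.54 Å. Where does the ring bond to the dimethyl carbon stand at the saddle point? The optimised structure has a C3-C1 distance of 1.90 Å at the transition state. The forecast of 2.05 Å for C3-C1 was 0.15 Å too long, which counts as a hit. And the ring bond to the amino-bearing carbon? Here you find a C7-C1 distance of 2.39 Å. For this second distance, the forecast of 2.25 Å for C7-C1 was 0.14 Å too short, which counts as a hit.

The saddle point itself carries a single imaginary frequency of 496i cm-1, and C3-C1 makes up 77% of the stretching of the two breaking bonds in the imaginary mode.

How far have the bonds come? A word on terms before we count: by bond order is meant the Wiberg bond order in the IAO basis, by charge the IAO charge, at B3LYP-D3(BJ)/def2-SVP. In the calculation, C3-C1 stands at 46% of its change in bond order at the transition state, while C7-C1 stands at 84% of its change in bond order. The bonds that pick up what the ring gives away appear as C4-C1 with a bond order of 2.09 and C3-C7 with a bond order of 1.36. Put the two breaking bonds on one scale and on average the two breaking bonds stand at 65% of their change in bond order. On the place of the saddle point along the path, the blind forecast that the transition state would be central does not hold: the saddle point is late.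

That leaves the energies, and you need a convention for them: unless something else is named, an energy here is an electronic energy at ωB97M-V/def2-TZVP on geometries from B3LYP-D3(BJ)/def2-SVP in the gas phase, and a barrier is counted from the minimum at the reactant end of the path. What lies at the far end? The two fragments come out with a reaction energy in electronic energy between the minima at the two ends of the path at ωB97M-V/def2-TZVP//B3LYP-D3(BJ)/def2-SVP in the gas phase that comes to -5.3 kcal/mol. How high is the climb to get there? The same geometries were given energies by three methods: with the saddle point and the minima on both sides kept as optimised at B3LYP-D3(BJ)/def2-SVP, the barrier in electronic energy above the minimum at the reactant end of the path in the gas phase comes to 21.9 kcal/mol at B3LYP-D3(BJ)/def2-SVP, 28.2 kcal/mol at M06-2X/def2-TZVP and 30.4 kcal/mol at ωB97M-V/def2-TZVP. Against that value, the blind forecast of 28.0 kcal/mol for the barrier in electronic energy above the minimum at the reactant end of the path at ωB97M-V/def2-TZVP//B3LYP-D3(BJ)/def2-SVP in the gas phase was 2.4 kcal/mol too low.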